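`C[N+:8](C)([O-:1])[CH2:4]/[CH:6]=[CH:5]/C1CC1>>C[N:8](C)[O:1][C@@H:5](C1CC1)[CH:6]=[CH2:4]`

`C[N+:8](C)([O-:1])[CH2:4]/[CH:6]=[CH:5]/C(F)F>>C[N:8](C)[O:1][C@H:5](C(F)F)[CH:6]=[CH2:4]`

Read from left to right, both reactions drawn here are of one class: each is a [2,3]-Meisenheimer rearrangement of an allylic amine oxide.

In both reactions the allylic amine oxide core stays the same: N8 carries two methyl groups, the oxygen O1 and the methylene carbon C4, with a formal positive charge on N8 and a formal negative charge on O1. C4 is joined to C6, and C6 and C5 share a trans double bond. In each member C5-O1 forms and C4-N8 breaks in the same step, while C6-C4 rises to a double bond and C5-C6 drops to a single bond. The nitrogen-oxygen bond stays in place. The one group that is changed sits directly on C5, the alkene carbon that gains the bond to O1. In the cyclopropyl member this group is a cyclopropyl ring; in the difluoromethyl member it is a single carbon bearing two fluorine atoms and one hydrogen. Each product is an uncharged molecule: O1 links the dimethylamino nitrogen N8 to C5, and C5, now a stereocentre, carries one hydrogen, the changed group and a vinyl group built from C6 and C4.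

Both members' barriers are counted from the reactant at its lowest located minimum; each structure is optimised at B3LYP-D3(BJ)/def2-SVP, and the harmonic frequencies are computed on it at the same level; the barriers are given at B3LYP-D3(BJ)/def2-SVP, in the gas phase, all of them; at 1.0 kcal/mol or less a gap counts as too close to call; a free energy here means 298.15 K and an ideal gas at 1 atm for every molecule. For the cyclopropyl member the barrier in electronic energy is 9.9 kcal/mol, for the difluoromethyl member it is 8.6 kcal/mol: the difluoromethyl member has the lower barrier, by 1.3 kcal/mol. In free energy the calculation gives 8.7 kcal/mol for the cyclopropyl member and 7.6 kcal/mol for the difluoromethyl member; the difluoromethyl member's is the lower by 1.1 kcal/mol. Between electronic energy and free energy the two barriers move by -1.2 kcal/mol (the cyclopropyl member) and -1.0 kcal/mol (the difluoromethyl member); with its sign, as the difluoromethyl member's barrier less the cyclopropyl member's, the gap reads -1.3 kcal/mol and then -1.1 kcal/mol: a move of 0.2 kcal/mol. Over 196 counted pairs, made of 103 reactions of this class, barriers move by 1.2 kcal/mol in the median, gaps by 0.6 kcal/mol, each taken without its sign; in eight of ten pairs the gap moves by 1.0 kcal/mol at most; taken over the 110 pairs whose gap is called in electronic energy: the same order in free energy in 94, the other order in none, too close to call in 16; this pair is one of those counted. As for a further pair of this class, the gap in free energy is usually found within 1.0 kcal/mol of the gap in electronic energy; a single barrier is another matter: its median move, 1.2 kcal/mol, is at least twice the gap's, 0.6 kcal/mol; these numbers leave aside how near the harmonic treatment comes to the truth. For this pair the gap's move is 0.2 kcal/mol: within the 1.0 kcal/mol that covers eight cases of ten; the pair's order holds: the difluoromethyl member has the lower barrier in electronic energy and in free energy.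

How often such an estimate holds was counted on some computed cases of the class; for further cases it may hold less often.

B3LYP-D3(BJ)/def2-SVP puts the electronic barriers too low: on the same geometries ωB97M-V/def2-TZVP gives 20.1 kcal/mol for the cyclopropyl member and 19.4 kcal/mol for the difluoromethyl member.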